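`C/[C:4](=[C:9](\N)[CH:5]=O)[CH2:1]O`

Look at the ring of four atoms at the saddle point, C1, C4, C9 and C5, in which the bonds change: `C/[C:4](=[C:9](\N)[CH:5]=O)[CH2:1]O>>O=[CH:5][CH2:1]O.C[C:4]#[C:9]N`. A carbon-carbon bond forms, two carbon-carbon bonds break and a carbon-carbon double bond becomes a triple bond: this pattern the step shares with the other members of its class, steps that start from one molecule, all from a public data set, all recomputed at one level. Of a structure only the changing bonds, and which of them have an atom in common, decide on membership; 10 non-hydrogen atoms is the largest member's size.

What do you have in front of you? One molecule, an open chain built on a carbon-carbon double bond between C4 and C9. C4 carries a methyl group and the hydroxymethyl carbon C1, and C1 bears a hydroxyl group and two hydrogens. C9 carries an amino group and the formyl carbon C5, and C5 bears one hydrogen and a doubly bonded oxygen. C1 and C5 stand on neighbouring carbons, and the drawing has no bond between them.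

Which bonds change? C1-C5 forms. C1-C4 breaks, and C9-C5 breaks. C9-C4 rises to a triple bond.

What do you get? Two molecules. In one, the new bond links C5, with its hydrogen and oxygen, to C1, with its hydroxyl group: a two-carbon aldehyde. In the other, C4 now bears the methyl group and C9 the amino group on either end of the triple bond: an alkyne with an amino group on it.

The two barriers told here count from the minimum at the reactant end of the path; in this class one molecule passes through the saddle point; all at B3LYP-D3(BJ)/def2-SVP in the gas phase, the geometries and harmonic frequencies too. The energy that vibrations keep at absolute zero, the zero-point energy, differs between starting point and saddle point: that difference is added to the electronic barrier. This step's barrier is 93.9 kcal/mol in electronic energy and 91.1 kcal/mol with zero-point energy: a correction of -2.8 kcal/mol. Counted over 52 of the class's steps, the correction has a median of -3.4 kcal/mol; the middle four fifths reach from -3.9 kcal/mol to -2.8 kcal/mol; the step told here lies at the upper end of that range. An estimate for a further step of the class: its electronic barrier with 3.4 kcal/mol taken off, give or take 0.6 kcal/mol; at least four counted steps in five bear that out. 93.9 kcal/mol less 3.4 kcal/mol leaves 90.5 kcal/mol; computed: 91.1 kcal/mol; the gap, 0.6 kcal/mol, lies inside the margin.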